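`CC[C:9](=[O:7])/[C:8](CC#N)=[C:1](/C)[O:4][C:2](C)=O`

Take two bonds, O7-C2, which has to be made, and O4-C2, which has to be broken, and find them in the reaction as drawn: `CC[C:9](=[O:7])/[C:8](CC#N)=[C:1](/C)[O:4][C:2](C)=O>>CC/[C:9]([O:7][C:2](C)=O)=[C:8](\CC#N)[C:1](C)=[O:4]`. The step drawn here, read from left to right, is a 1,5-shift of an acyl group between the two oxygens of an enol ester of a 1,3-dicarbonyl compound.

Now, what is the reactant, atom by atom? Start at C9. You see an ethyl group on it, a double bond to O7 and a single bond to C8, and that makes this end a ketone. C8 bears a cyanomethyl group and stands in a double bond to C1. C1 bears a methyl group and a single bond to O4. O4 is the ester oxygen: its second bond runs to C2, the carbonyl carbon of an acetyl group, and C2 also bears a methyl group and its own doubly bonded oxygen. What you have, then, is an enol ester whose enol carbon C1 is linked through C8 to the ketone carbon C9.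

Which atoms carry the change? Count along the chain from O7 through C9, C8 and C1 to O4: five atoms, with C2 bonded to O4 at one end and O7 at the other end. One bond forms, O7-C2, and one breaks, O4-C2. And the four bonds of the chain? Each of them changes its order.

What does the product have that the reactant lacks? In `CC/[C:9]([O:7][C:2](C)=O)=[C:8](\CC#N)[C:1](C)=[O:4]` the acetyl group stands on O7, and O7 is now the ester oxygen. O7-C9 drops to a single bond and C9-C8 rises to a double bond, which makes C9, with its ethyl group, the enol carbon. C8-C1 drops to a single bond and C1-O4 rises to a double bond, which makes C1, with its methyl group, the ketone carbon. C8 keeps its cyanomethyl group, and C2 keeps its methyl group and its carbonyl oxygen.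

In this class one molecule passes through the saddle point; level, geometries and harmonic frequencies: B3LYP-D3(BJ)/def2-SVP; an ideal gas, 298.15 K, 1 atm; barriers count from the reactant at its lowest located minimum. From electronic to Gibbs free energy a barrier adds three changes: zero-point energy, thermal enthalpy, and entropy times minus the temperature. A correction of +1.7 kcal/mol leads from 12.4 kcal/mol in electronic energy to 14.1 kcal/mol in free energy. The entropy term alone comes to +2.8 kcal/mol: a single molecule keeps its translation and nearly all its rotation on the way to the saddle point. 213 reactions of the class are counted: their median correction is +0.7 kcal/mol, and four of five run from -0.2 kcal/mol to +1.6 kcal/mol; here it lies over that range. Adding 0.7 kcal/mol to the electronic barrier of each of these reactions gave the one in free energy to within 0.9 kcal/mol in at least four cases in five: the margin to keep. 12.4 kcal/mol plus 0.7 kcal/mol makes 13.1 kcal/mol; computed: 14.1 kcal/mol; the gap, 1.0 kcal/mol, lies outside the margin.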